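The bonds to be made and broken are read from the labelled reaction `C[n:7]1[n:8][c:5](-c2ccc(Cl)cc2)[o:4][c:6]1=O>>C[N-:7][N+:8]#[C:5]c1ccc(Cl)cc1.O=[C:6]=[O:4]`: C5-O4 and N7-C6 break, C5-N8 rises to a triple bond, and C6-O4 rises to a double bond.

The step drawn here, read from left to right, is a loss of carbon dioxide from a 1,3,4-oxadiazol-2(3H)-one to a nitrile imine.

The reactant `C[n:7]1[n:8][c:5](-c2ccc(Cl)cc2)[o:4][c:6]1=O` carries a five-membered ring of two nitrogens, two carbons and one oxygen; a further oxygen stands outside that ring, doubly bonded to one of its carbons, and an aryl ring is attached to the other. Going round the five-membered ring by labels, N7 is bonded to N8, N8 to C5, C5 to O4, O4 to C6, and C6 to N7. As drawn, the ring holds a double bond between C5 and N8.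

Now the groups at the reacting atoms. N7 bears a methyl group. C5 bears a para-chlorophenyl group. C6 bears the oxygen outside the ring. N8 and O4 carry no substituent, and none of the five labelled atoms carries a hydrogen.

The two breaking bonds share no atom. They flank C6-O4: one ends at O4, the other at C6. Cutting them divides the ring into a two-atom fragment, C6 and O4, and a three-atom fragment, C5, N8 and N7.

The two-atom fragment keeps the oxygen outside the ring and leaves as `O=[C:6]=[O:4]`, in which C6 is doubly bonded to each of its two oxygens. The three-atom fragment becomes the open chain `C[N-:7][N+:8]#[C:5]c1ccc(Cl)cc1`. In that chain the methyl group remains on N7 and the para-chlorophenyl group remains on C5. N8 is triply bonded to C5, and N7 stays bonded to N8, by a single line on both sides of the arrow as drawn. N7 carries a formal negative charge and N8 a formal positive charge, whereas the reactant as drawn has no formal charges. The chlorine stays on the aryl ring throughout, and neither the methyl group nor the aryl ring changes its connections in the step.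

How far a bond has come means the share that it has made of its change in Wiberg bond order between the path's two ends; energies are electronic, at B3LYP-D3(BJ)/def2-SVP, in the gas phase, counted from the minimum at the reactant end of the path. The step has a barrier of 55.0 kcal/mol and a reaction energy of +43.0 kcal/mol. The saddle point in numbers: C5-O4 2.48 Å (bond order 0.11) and N7-C6 1.67 Å (bond order 0.61). 69%: so far, on the mean, the two breaking bonds have come at the saddle point; over 89 steps of the class, computed alike, the median is 70%, and the middle eight tenths run from 68% to 70%: this step lies at the lower edge of that span, within a point of its end. Halved at the median of their reaction energies, +38.3 kcal/mol, these steps show a median of 70% at the saddle points of the less uphill half and of 69% in the other half: within a point of each other: in this class the two halves do not part; this step is of the more uphill half. Three classes, computed alike and ordered by their median reaction energies, each with that median and, behind it, the median of how far the bonds have come at its saddle points: a 1,3-dipolar cycloaddition of an azomethine imine to an alkene, 126 steps: -37.4 kcal/mol, 31%; a 1,3-dipolar cycloaddition of a nitrile sulfide to an alkene, 701 steps: -34.9 kcal/mol, 27%; this step's class, 89 steps: +38.3 kcal/mol, 70%. Of every 100 steps of this step's class 99 have the bond in C5-O4's place further along at the saddle point, 0 the one in N7-C6's place, and in 1 the two are level or no call can be made; in this step C5-O4 is the further along. In this step's class the bonds have come within 2 points of the class's median in eight of ten or more of the steps: so much to allow for on a next step of the class. At the more reliable ωB97M-V/def2-TZVP the median reaction energy for the 1,3-dipolar cycloaddition of a nitrile sulfide to an alkene would be about -45 kcal/mol in place of -34.9 kcal/mol.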